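Which groups sit on the reacting atoms of `C[c:2]1[n:1][n:10][cH:7][n:6][n:8]1.C[C:3]#[C:11]Br>>C[C@:2]12[N:1]=[N:10][C@H:7]([N:6]=[N:8]1)[C:3](C)=[C:11]2Br`? You find a methyl group on C2 and a hydrogen on C7, and in the partner a methyl group on C3 and a bromine on C11. The step drawn here, read from left to right, is a Diels-Alder reaction of an azine with an alkyne. What are the two molecules on the left? `C[c:2]1[n:1][n:10][cH:7][n:6][n:8]1` is a six-membered ring of four nitrogens and two carbons. Its two carbons, C2 and C7, are linked through N1 and N10 along one edge and through N8 and N6 along the other. `C[C:3]#[C:11]Br` is the alkyne, with C3 and C11 joined by a triple bond. And on the right? `C[C:3]1=[C:11](Br)[C@:2]2(C)[N:8]=[N:6][C@H:7]1[N:10]=[N:1]2` is a single bicyclic molecule. C2 and C7 are its bridgeheads, and three bridges of two atoms each join them: N1 with N10, N8 with N6, and C11 with C3. Which bonds are new? C2-C11 forms, and C7-C3 forms. Which are gone? No bond breaks; the old ring bonds change their order. C2-N1, C2-N8, N10-C7 and N6-C7 each drop to a single bond, while N1-N10 and N8-N6 each rise to a double bond. C11-C3 drops to a double bond. Electronic energies in the gas phase are used throughout; the two levels differ in how the energy is computed, not in the structures: the geometries are those of B3LYP-D3(BJ)/def2-SVP; a reaction energy is the difference between the separate, relaxed molecules of the two sides. From B3LYP/def2-SVP to B3LYP-D3(BJ)/def2-SVP this step's reaction energy goes from -33.2 kcal/mol to -43.4 kcal/mol: a shift of -10.2 kcal/mol. For this class (182 counted steps), shifts run from -11.0 kcal/mol to -6.9 kcal/mol in eight cases of ten, with a median of -8.8 kcal/mol; this step, one of those counted, lies inside that span. Given a further step of the class, take 8.8 kcal/mol off its reaction energy at B3LYP/def2-SVP to estimate the one at B3LYP-D3(BJ)/def2-SVP, allowing 2.2 kcal/mol, that span's farthest reach from its median; the margin tells how well the one level can stand in for the other in this class, not how accurate either is. Applied to this step, the rule turns -33.2 kcal/mol into -42.0 kcal/mol (less 8.8 kcal/mol); the value computed at B3LYP-D3(BJ)/def2-SVP is -43.4 kcal/mol; the difference, 1.4 kcal/mol, is inside the margin; taken over unchanged, the value at B3LYP/def2-SVP would lie 10.2 kcal/mol from the one at B3LYP-D3(BJ)/def2-SVP.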